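A: Start at the reactant end of the path, with the step as drawn: `C[C:7]1=[C:8](C2CCC2)[CH2:9]S[CH2:5]1>>C[c:7]1[c:8](C2CCC2)[cH:9]s[cH:5]1.[H][H]`.
B: Walk me round the ring.
A: It has five members. Going from the sulfur, they are C5, C7, C8 and C9, and C9 closes back onto the sulfur. C7 and C8 share the double bond. C7 carries a methyl group and C8 a cyclobutyl group, a four-membered ring of its own. C5 and C9 are the two methylene carbons on either side of the sulfur, each with two hydrogens as drawn: H5 is one of those on C5, and H9 is one of those on C9.
B: What class of step is this?
A: As drawn, from left to right, this step is a loss of dihydrogen from a five-membered ring (a 1,4-elimination across the ring).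
B: Which bonds does the drawing make change?
A: H9-C9 breaks, C5-H5 breaks, and H9-H5 forms, which gives the dihydrogen on the right. C5 and C9 each keep their other hydrogen. The methyl and cyclobutyl groups stay on C7 and C8, and the sulfur stays in the ring.
B: Then two carbon-hydrogen bonds go and one new bond appears. I have some questions, one at a time.
A: Fix the terms for them. In what follows, energies are given in electronic energy at B3LYP-D3(BJ)/def2-SVP in the gas phase and a barrier is counted from the minimum at the reactant end of the path, unless something else is named, and by bond order is meant the Wiberg bond order in the IAO basis, by charge the IAO charge.
B: Take H5 and H9, on C5 and C9. Where do these atoms stand at the opening point of the stretch?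
A: In the calculation, 7% into the stretch of the path in which the bonds change, the electronic energy at B3LYP-D3(BJ)/def2-SVP in the gas phase stands at 35.3 kcal/mol above the minimum at the reactant end of the path; H9-H5 is 1.51 Å long (bond order 0.06), H9-C9 is 1.24 Å long (0.85), C5-H5 is 1.24 Å long (0.85).
B: Do the bonds change together or one after the other?
A: Across the ring, along the path C5-H5 and H9-C9 change together. Likewise, along the path C5-H5 and H9-H5 change together. The path has a single stage.
B: Where does the transition state lie?
A: 36% of the stretch of the path in which the bonds change lies before the transition state. Counted by bond order, the three forming and breaking bonds have made 50% of their change in bond order at the transition state, on average: by that measure (under 40% early, over 60% late) it is central; where it lies on the way, in per cent of the stretch, is another measure.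
B: How do C5-H5 and H9-C9 compare there?
A: C5-H5 and H9-C9 are about equally far along at the transition state.
B: How high is the transition state?
A: The calculation gives a barrier of 60.1 kcal/mol above the minimum at the reactant end of the path, in electronic energy at B3LYP-D3(BJ)/def2-SVP in the gas phase. Beside it stands a barrier of 63.3 kcal/mol above the minimum at the reactant end of the path, in electronic energy at ωB97M-V/def2-TZVP//B3LYP-D3(BJ)/def2-SVP in the gas phase.
B: And what do H9-H5, H9-C9 and C5-H5 look like at that point?
A: For these three bonds, 36% into the stretch of the path in which the bonds change, the electronic energy at B3LYP-D3(BJ)/def2-SVP in the gas phase stands at 60.1 kcal/mol above the minimum at the reactant end of the path; H9-H5 is 1.03 Å long (bond order 0.45), H9-C9 is 1.54 Å long (0.45), C5-H5 is 1.54 Å long (0.45). From the point at 36% of that stretch the energy has 46.1 kcal/mol yet to fall to the minimum at the product end of the path. The step has a 14.0 kcal/mol reaction energy between the minima at the two ends of the path, in electronic energy at B3LYP-D3(BJ)/def2-SVP in the gas phase.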